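Start and end of this step are diastereomeric atropisomers that share one and the same drawing, with every bond kept and the stereocentre on the side chain untouched: `N#Cc1c2ccc[cH:8][c:2]2[c:7]([cH:6]c1)-[n:5]1[c:1]([S:3][C@@H](C)C(=O)OC)nc2cnc[cH:4][c:9]12`. Both energies and geometries stem from OrbMol v2, which is a neural network potential. The single bond N5-C7 joins two aromatic ring systems. On the nitrogen side, a five-membered imidazole ring shares an edge with a six-membered pyridine ring, whose ring nitrogen lies two bonds from the fusion carbon that carries no hydrogen and is bonded to the imidazole nitrogen opposite N5. On the carbon side stands a naphthalene, joined through C7 and carrying a cyano group on the ring carbon opposite C7. Sulfur S3 leads out to a stereogenic carbon that holds a methyl group and a methyl ester. H4 sits on the ring carbon bonded to C9, and H8 sits on the ring carbon bonded to C2. Next to the axis, C1 bears a sulfur substituent, C9 belongs to a fused ring, C2 belongs to a fused ring and C6 bears a hydrogen. The step is a rotation about the bond that joins two aromatic rings, through the plane. Going through the plane brings C1 past C6 and C9 past C2.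

The drawing leaves several matters open. How far do the two ring systems stand from a common plane in the resting forms, and how far at the saddle point? Does the axis stretch during the passage? Does the angle at N5 give way? Which edge carries the tightest contact, the one with sulfur or the one with the hydrogens? What does the passage cost, and do the two end forms differ in energy?

The twist about N5-C7 goes from about 70° through 18° at the saddle point to about 70°. The torsion angle C1-N5-C7-C2 is 165° at the saddle point. The potential was built to copy ωB97M-V with def2-TZVPD. N5-C7 keeps the value 1.42 Å from start to end, and in the form it leaves the angle C1-N5-C7 is 127°, at the saddle point 121°, in the form it reaches 127°. On the edge where C1 faces C6, the closest contact at the transition state is S3···H6 at 2.34 Å; on the edge where C9 faces C2, the closest contact at the saddle point is H4···H8 at 1.79 Å.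

The energies complete the account. Gas-phase electronic energy is meant, counted from the first minimum. The passage demands a climb of 28.5 kcal/mol to the saddle point. One initial conformer stands behind the barrier. The end minus the start is 0.1 kcal/mol, too little to call one the lower. The passage with C1 facing C2 was not computed.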